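Two molecules start both paths: `[CH:7]#[N+:5][NH-:9]` and `[CH2:2]=[C:6](C)OC(C)(C)C`. The first is a chain of three atoms, C7, N5 and N9, with a formal positive charge on N5 and a formal negative charge on N9. In the second, C6 carries a methyl group and an oxygen bearing a tert-butyl group, while C2 is a methylene end. The chain ends, C7 and N9, have to meet the two ends of the double bond C6-C2, and there are two ways of pairing them.

One pairing is the substituted carbon at carbon path, `[CH:7]#[N+:5][NH-:9].CC(C)(C)O[C:6](C)=[CH2:2]>>CC(C)(C)O[C@:6]1(C)[CH:7]=[N:5][NH:9][CH2:2]1`. Here C7-C6 forms and N9-C2 forms. The carbon with the oxygen is then joined to C7, and the methylene carbon stands between C6 and N9.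

The other pairing is the substituted carbon at nitrogen path, `[CH:7]#[N+:5][NH-:9].CC(C)(C)O[C:6](C)=[CH2:2]>>CC(C)(C)O[C@@:6]1(C)[NH:9][N:5]=[CH:7][CH2:2]1`. Here C7-C2 forms and N9-C6 forms. The carbon with the oxygen is now joined to N9, and the methylene carbon stands between C6 and C7.

Both ways, C6-C2 drops to a single bond, C7-N5 drops to a double bond and a five-membered ring closes through C6, C7, N5, N9 and C2. The products, `CC(C)(C)O[C@]1(C)C=NNC1` and `CC(C)(C)O[C@]1(C)CC=NN1`, hold the same ring atoms with different neighbours. What stands open is this: how far have the new bonds come at each transition state, how high is each barrier, and what separates the two saddle points?

What are the two new bonds doing on the substituted carbon at carbon path? In both paths the reacting atoms form a ring of five atoms at the transition state. The optimised structure of this path has lengths of 2.22 Å for C7-C6 and 2.40 Å for N9-C2 at the transition state of the substituted carbon at carbon path. For the progress of each bond, bond orders are Wiberg bond orders in the IAO basis, at B3LYP-D3(BJ)/def2-SVP. In the calculation, C7-C6 has covered 31% of the way to its product bond order at the transition state of the substituted carbon at carbon path, and N9-C2 has covered 26% of the way to its product bond order.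

The substituted carbon at nitrogen path meets the same question with its own pair of bonds. Its saddle point has lengths of 2.16 Å for C7-C2 and 2.81 Å for N9-C6 at the transition state of the substituted carbon at nitrogen path. On the scale of bond orders, C7-C2 has covered 31% of the way to its product bond order, and N9-C6 has covered 11% of the way to its product bond order.

How high are the two barriers? Energies enter the account here, and unless the sentence names something else, read every energy as electronic energy at ωB97M-V/def2-TZVP on geometries from B3LYP-D3(BJ)/def2-SVP in the gas phase and every barrier as measured from the separated molecules. Set side by side, going from the substituted carbon at nitrogen path to the substituted carbon at carbon path raises the barrier in electronic energy above the separated molecules at ωB97M-V/def2-TZVP//B3LYP-D3(BJ)/def2-SVP in the gas phase by 5.8 kcal/mol, from 9.1 kcal/mol to 14.9 kcal/mol. On these barriers, the substituted carbon at nitrogen path is favoured over the substituted carbon at carbon path, of the paths computed.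

What separates the two saddle points? Which of the two new bonds has come further on the substituted carbon at nitrogen path? At the transition state of the substituted carbon at nitrogen path, C7-C2 is further along than N9-C6.

Where does each saddle point stand along its own path? The transition state is early in both paths.

How do the two products compare with the starting molecules? The reaction energy in electronic energy between the separate, relaxed molecules of the two sides at ωB97M-V/def2-TZVP//B3LYP-D3(BJ)/def2-SVP in the gas phase on the substituted carbon at nitrogen path, -67.2 kcal/mol, is lower than that on the substituted carbon at carbon path, -60.3 kcal/mol.

A second pair of barriers stands beside the first: the barrier in electronic energy above the separated molecules at B3LYP-D3(BJ)/def2-SVP in the gas phase on the substituted carbon at nitrogen path, 4.5 kcal/mol, is lower than that on the substituted carbon at carbon path, 11.1 kcal/mol.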